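Forecaster's first thought on seeing `[H]/N=C1/[C-:6](C)[C@@:7](N)(O)[N+:2]1=C`: it pictured the lone pair on the carbanion C6 pushing toward C7 while the positively charged N2 leaves with the bonding pair. That is the whole step as drawn. C7 carries an amino group and a hydroxyl group and sits between C6 and N2 in the ring. C6 bears a methyl group and a formal negative charge; N2 bears the exocyclic methylene and a formal positive charge. In the step C7-N2 breaks, the ring opens, and C7-C6 rises to a double bond. The open chain `[H]/N=C(/[C:6](C)=[C:7](\N)O)[N:2]=C` has neither formal charge.

How the forecaster got to its guesses, for my own later reference. The forecaster reasoned that the carbanion would act as an internal push directly on the breaking bond. It reasoned that the amino and hydroxyl groups on C7 would feed into the developing double bond, and that they would also steady any positive character on C7 as N2 departs. The forecaster judged the cationic nitrogen to be a good leaving group, since it would become a neutral imine nitrogen. From the vanishing charges and the opening ring the forecaster expected a strongly downhill step. On those grounds the barrier was expected to be small. The transition state was expected to come early along the bond-breaking coordinate, so the breaking bond should be stretched only somewhat beyond an ordinary single bond.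

Now the calculation, geometry before energy. A note on conventions: bond orders are Wiberg bond orders in the IAO basis and charges are IAO charges, at B3LYP-D3(BJ)/def2-SVP. The calculation gives C7-N2 measuring 1.52 Å at the reactant end of the path. At the saddle point it gives C7-N2 measuring 1.85 Å at the transition state, and the bond-order view there is C7-N2 with a bond order of 0.49. As for the distance travelled, C7-N2 has covered 43% of the way to its product bond order. The partner bond appears as C7-C6 with a bond order of 1.12. For the leaving nitrogen the calculation gives a charge of -0.03 e on N2 at the reactant end of the path and then a charge of -0.14 e on N2 at the transition state. For the carbon it leaves, the calculation gives a charge of 0.41 e on C7 at the reactant end of the path and a charge of 0.42 e on C7 at the transition state. On the course of the opening, the path runs in one stage.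

For the energies: energies are given in electronic energy at ωB97M-V/def2-TZVP//B3LYP-D3(BJ)/def2-SVP in the gas phase, unless something else is named, and a barrier is counted from the minimum at the reactant end of the path. The calculation gives a barrier of 8.8 kcal/mol in electronic energy above the minimum at the reactant end of the path at ωB97M-V/def2-TZVP//B3LYP-D3(BJ)/def2-SVP in the gas phase. For the whole step it gives a reaction energy of -41.6 kcal/mol in electronic energy between the minima at the two ends of the path at ωB97M-V/def2-TZVP//B3LYP-D3(BJ)/def2-SVP in the gas phase.

Item by item, then. On the height of the climb: the blind forecast of 7.0 kcal/mol for the barrier in electronic energy above the minimum at the reactant end of the path at ωB97M-V/def2-TZVP//B3LYP-D3(BJ)/def2-SVP in the gas phase came out 1.8 kcal/mol too low, which counts as a hit. On the breaking bond at the saddle point: the blind forecast of 1.95 Å for C7-N2 at the transition state came out 0.10 Å too long, which counts as a hit. On where the saddle point lies along the path: the blind forecast that the transition state would be early does not hold: the transition state is central.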